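`CN(C)[c:3]1nc[cH:5][n:7][n:8]1.c1coc(C[C:9]#[CH:6])n1`

Which bonds have to be made, and which broken, among C3, C5, C6, C9, N7 and N8 when you read this step from left to right: `CN(C)[c:3]1nc[cH:5][n:7][n:8]1.c1coc(C[C:9]#[CH:6])n1>>CN(C)[c:3]1nc[cH:5][cH:6][c:9]1Cc1ncco1.[N:7]#[N:8]`? As drawn, from left to right, this step is a Diels-Alder reaction of a triazine or pyridazine with an alkyne in which dinitrogen leaves in the same kinetic step. From the saddle point the path followed at this level leads down to the aromatic ring and dinitrogen and passes the bicyclic adduct's geometry without stopping at a minimum.

Take the two molecules in turn. What is the ring on the left? It is a six-membered triazine with three ring nitrogens: N7 and N8 are bonded to each other, and a third, unlabelled nitrogen links C3 to an unlabelled ring carbon. C3 carries a dimethylamino group and is bonded to N8. C5 carries a hydrogen and is bonded to N7. And the partner? It is a terminal alkyne. C6 carries a hydrogen, and C9 carries a methylene group that ties it to an oxazole, a five-membered ring, at the carbon between the ring oxygen and the ring nitrogen.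

Now you can answer the opening question. Two bonds form: C3-C9 joins the amino-bearing ring carbon to the substituted alkyne carbon, and C5-C6 joins the two carbons that carry hydrogen. Two bonds break: C3-N8 and N7-C5. That leaves N7 and N8 bonded only to each other, as dinitrogen with a triple bond between them. What is new in the product? It is a six-membered pyridine ring, closed through the two new bonds, with the former alkyne carbons C6 and C9 as ring members. C9 bears the methylene link to the oxazole, and C6 and C5 bear one hydrogen each.

On geometries from B3LYP-D3(BJ)/def2-SVP throughout: electronic energies in the gas phase, with barriers from the separated molecules. 25.5 kcal/mol at M06-2X/def2-TZVP, 24.9 kcal/mol at ωB97M-V/def2-TZVP: this step's barrier moves by -0.6 kcal/mol between the two. The 296 steps of its class computed alike show -0.5 kcal/mol in the median for that change, eight of ten between -1.0 kcal/mol and -0.1 kcal/mol: this step lies inside that span. The class's median move is small, -0.5 kcal/mol, so it is the allowance that counts; take what M06-2X/def2-TZVP gives for the barrier of a next step computed alike, add the class's median, and the result estimates the ωB97M-V/def2-TZVP barrier within an allowance of 0.5 kcal/mol: of the steps counted, eight of ten or more bear that out. This step's own two misses: 0.6 kcal/mol with nothing added, 0.1 kcal/mol with the median added (25.0 kcal/mol against 24.9 kcal/mol); the second is within the allowance. This step does not belong to the 296 steps counted.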